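Two bonds have to break in `C[C@H:4]1[C:8](c2cccc([N+](=O)[O-])c2)=[CH:7][CH2:1][S:5]1(=O)=O>>C/[CH:4]=[C:8](/c1cccc([N+](=O)[O-])c1)[CH:7]=[CH2:1].O=[S:5]=O`: C4-S5 and C1-S5. C4-C8 rises to a double bond, C7-C1 rises to a double bond, and C8-C7 drops to a single bond. The ring as drawn has five atoms, and S5 leaves it carrying both of its oxygens. C8 bears the nitrophenyl group and C4 the methyl group, and both stay on the carbon chain. As drawn, from left to right, this step is a cheletropic loss of sulfur dioxide from a 3-sulfolene to a diene.

What has to be known before any barrier can be trusted? The sceptic asks where the structures come from. The saddle point and the minima on both sides were optimised at B3LYP-D3(BJ)/def2-SVP, and each further level here is a single point on those geometries. Unless something else is named, an energy here is an electronic energy at B3LYP-D3(BJ)/def2-SVP in the gas phase, and a barrier is counted from the reactant at its lowest located minimum.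

How high is the saddle point, then, and how much of the answer belongs to the level that is asked? The geometry's own level gives a barrier of 23.2 kcal/mol in electronic energy above the reactant at its lowest located minimum at B3LYP-D3(BJ)/def2-SVP in the gas phase. The next single point brings a barrier of 33.1 kcal/mol in electronic energy above the reactant at its lowest located minimum at M06-2X/6-31G(d)//B3LYP-D3(BJ)/def2-SVP in the gas phase. The same functional with its second basis set returns a barrier of 31.2 kcal/mol in electronic energy above the reactant at its lowest located minimum at M06-2X/6-311+G(d,p)//B3LYP-D3(BJ)/def2-SVP in the gas phase. A different functional then enters, and its calculation arrives at a barrier of 30.6 kcal/mol in electronic energy above the reactant at its lowest located minimum at PBE0-D3(BJ)/def2-SVP//B3LYP-D3(BJ)/def2-SVP in the gas phase. Its second basis set yields a barrier of 35.6 kcal/mol in electronic energy above the reactant at its lowest located minimum at PBE0-D3(BJ)/def2-TZVP//B3LYP-D3(BJ)/def2-SVP in the gas phase.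

A barrier alone leaves the two ends of the step open, so what separates them? The geometry's own level assigns a 10.7 kcal/mol reaction energy in electronic energy between the separate, relaxed molecules of the two sides at B3LYP-D3(BJ)/def2-SVP in the gas phase. The next single point assigns a 17.5 kcal/mol reaction energy in electronic energy between the separate, relaxed molecules of the two sides at M06-2X/6-31G(d)//B3LYP-D3(BJ)/def2-SVP in the gas phase. Its companion basis set brings a 15.1 kcal/mol reaction energy in electronic energy between the separate, relaxed molecules of the two sides at M06-2X/6-311+G(d,p)//B3LYP-D3(BJ)/def2-SVP in the gas phase. The different functional delivers a 21.7 kcal/mol reaction energy in electronic energy between the separate, relaxed molecules of the two sides at PBE0-D3(BJ)/def2-SVP//B3LYP-D3(BJ)/def2-SVP in the gas phase. With its second basis set, the calculation arrives at a 26.0 kcal/mol reaction energy in electronic energy between the separate, relaxed molecules of the two sides at PBE0-D3(BJ)/def2-TZVP//B3LYP-D3(BJ)/def2-SVP in the gas phase.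

One question remains for the careful reader: what separates each single point from the level that found the saddle point? Taken in the same order, going from B3LYP-D3(BJ)/def2-SVP to M06-2X/6-31G(d)//B3LYP-D3(BJ)/def2-SVP, in electronic energy in the gas phase, raises the barrier, counted from the reactant at its lowest located minimum, by 9.9 kcal/mol. Next, going from B3LYP-D3(BJ)/def2-SVP to M06-2X/6-311+G(d,p)//B3LYP-D3(BJ)/def2-SVP, in electronic energy in the gas phase, raises the barrier, counted from the reactant at its lowest located minimum, by 8.0 kcal/mol. For the different functional, going from B3LYP-D3(BJ)/def2-SVP to PBE0-D3(BJ)/def2-SVP//B3LYP-D3(BJ)/def2-SVP, in electronic energy in the gas phase, raises the barrier, counted from the reactant at its lowest located minimum, by 7.4 kcal/mol. With its second basis set, going from B3LYP-D3(BJ)/def2-SVP to PBE0-D3(BJ)/def2-TZVP//B3LYP-D3(BJ)/def2-SVP, in electronic energy in the gas phase, raises the barrier, counted from the reactant at its lowest located minimum, by 12.4 kcal/mol.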